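`C/[N+:9]([CH2-:3])=[CH:7]/C#N.C[CH:5]=[CH2:1]`

One thing changes between our two drawings on the board: the group on C5. In one drawing C5 carries a methyl group, and the alkene is `[CH2:1]=[CH:5]C`; in the other it carries a methoxycarbonyl group, and the alkene is `[CH2:1]=[CH:5]C(=O)OC`. The partner, `[CH2-:3]/[N+:9](C)=[CH:7]\C#N`, stays as it is in both. Let us place the group relative to the reacting atoms. C5 is one of them: in the same step C3-C5 forms at this carbon and C7-C1 forms at its neighbour, while C1-C5 and N9-C7 each drop to a single bond. The group sits on an atom that gains a bond. The other new bond lies one atom away, at C1. Each drawn product is a five-membered ring holding N9, with the group still on C5 and the cyano group on C7.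

Several things are open, and we write them as questions. What does this one change do to the barrier? What happens to C3-C5, the bond at the carbon with the group? What happens to C7-C1, the bond at its neighbour? And how evenly do the two new bonds come in?

Before we write any energy on the board, we agree on terms. What follows is electronic energy at ωB97M-V/def2-TZVP on geometries from B3LYP-D3(BJ)/def2-SVP in the gas phase wherever nothing else is named, with each barrier counted from the separated molecules. Each member's transition state is the endo one; the exo paths are not compared here. The barrier question comes at once. In the calculation, going from the methyl member to the methoxycarbonyl member lowers the barrier in electronic energy above the separated molecules at ωB97M-V/def2-TZVP//B3LYP-D3(BJ)/def2-SVP in the gas phase by 9.8 kcal/mol, from 4.7 kcal/mol to -5.1 kcal/mol. Beside that we write a second pair of barriers: the barrier in electronic energy above the separated molecules at B3LYP-D3(BJ)/def2-SVP in the gas phase for the methoxycarbonyl member, -8.5 kcal/mol, is lower than that for the methyl member, 1.6 kcal/mol.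

Now we turn to the transition states and take the bonds one at a time. The group stands on C5. The bond to open with is C3-C5. C3-C5 at the transition state of the methoxycarbonyl member, 2.48 Å, is longer than that bond at the transition state of the methyl member, 2.28 Å. Next we move one atom along to C1, where C7 of the partner comes in. C7-C1 at the transition state of the methyl member, 2.50 Å, is longer than that bond at the transition state of the methoxycarbonyl member, 2.32 Å. Then we hold the two distances of each member against each other. C3-C5 at the transition state of the methyl member, 2.28 Å, is shorter than C7-C1, 2.50 Å, and C3-C5 at the transition state of the methoxycarbonyl member, 2.48 Å, is longer than C7-C1, 2.32 Å.

How far have the two forming bonds come in each member? Bond orders are Wiberg bond orders in the IAO basis, at B3LYP-D3(BJ)/def2-SVP. The mean share of their change in bond order that the two forming bonds have made at the transition state of the methyl member, 28%, and that at the transition state of the methoxycarbonyl member, 24%, are about the same, and the transition state is early in both members. How evenly do the two bonds change? The synchronicity at the transition state of the methoxycarbonyl member, 0.83, is smaller than that at the transition state of the methyl member, 0.89. Where does the step end, once the ring has closed? For the finished rings, the reaction energy in electronic energy between the separate, relaxed molecules of the two sides at ωB97M-V/def2-TZVP//B3LYP-D3(BJ)/def2-SVP in the gas phase for the methyl member, -62.8 kcal/mol, and that for the methoxycarbonyl member, -63.3 kcal/mol, are about the same.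

Does the C7-C1 distance at the transition state go along with the barrier in this pair?

In this pair the lower barrier in electronic energy above the separated molecules at ωB97M-V/def2-TZVP//B3LYP-D3(BJ)/def2-SVP in the gas phase goes with the shorter C7-C1 distance at the transition state.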